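In `C[N-:5][N+:2]#[C:6]C(F)(F)F.CCS(=O)(=O)[C:3]#[N:8]>>CCS(=O)(=O)[c:3]1[n:5](C)[n:2][c:6](C(F)(F)F)[n:8]1`, two new bonds have to be made, C6-N8 and N5-C3, and two triple bonds have to be given up, the one between C6 and N2 and the one between C3 and N8. As drawn, from left to right, this step is a 1,3-dipolar cycloaddition of a nitrile imine to a nitrile. The left side holds two molecules. One of them, `C[N-:5][N+:2]#[C:6]C(F)(F)F`, is an open chain of three reacting atoms, N5, N2 and C6: N5 carries a methyl group and a formal negative charge, N2 carries a formal positive charge and is triply bonded to C6, and C6 carries a trifluoromethyl group. The other, `CCS(=O)(=O)[C:3]#[N:8]`, is a sulfonyl cyanide: C3 is bonded to the sulfur of an ethylsulfonyl group and triply bonded to N8. The right side holds one molecule, `CCS(=O)(=O)[c:3]1[n:8][c:6](C(F)(F)F)[n:2][n:5]1C`, a triazole whose five-membered ring contains, in order, N5, N2, C6, N8 and C3. The new bond C6-N8 joins the carbon end of the nitrile imine to the nitrogen of the cyano group, and the new bond N5-C3 joins the nitrogen end of the nitrile imine to the cyano carbon. In the ring, C6 and N2 are neighbours, as are C3 and N8, and the triple bonds between them are gone. The formal charges on N5 and N2 are gone as well, the product being drawn neutral. The methyl group stands on the ring atom N5, the ethylsulfonyl group on C3 and the trifluoromethyl group on C6, while N2 and N8 carry no substituent. All energies are electronic energies in the gas phase; a reaction energy is the difference between the separate, relaxed molecules of the two sides; both levels are run on one set of geometries, from B3LYP-D3(BJ)/def2-SVP. For this step the calculation gives a reaction energy of -91.1 kcal/mol at B3LYP/def2-SVP and of -98.3 kcal/mol at B3LYP-D3(BJ)/def2-SVP; that is a shift of -7.2 kcal/mol. For this class (63 counted steps), the shift has its median at -6.2 kcal/mol; -7.2 kcal/mol to -4.5 kcal/mol holds eight of ten; this step is among those counted and lies at the lower end of that span. Given a further step of the class, the class's rule gives its reaction energy at B3LYP-D3(BJ)/def2-SVP as the one at B3LYP/def2-SVP less 6.2 kcal/mol, give or take 1.7 kcal/mol, as far as that span reaches from the median; the margin is on the shift between the two levels alone, not on how accurate either level is. Applied to this step, the rule turns -91.1 kcal/mol into -97.3 kcal/mol (less 6.2 kcal/mol); the calculation at B3LYP-D3(BJ)/def2-SVP has -98.3 kcal/mol; the difference, 1.0 kcal/mol, is inside the margin.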